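Which bonds have to be made in `CCC/[C:6](C)=[S+:2]/[O-:3].C[C:1]#[C:5]c1ncco1>>CCC[C@:6]1(C)[S:2][O:3][C:1](C)=[C:5]1c1ncco1`? Two are new: C6-C5 and O3-C1. C6-S2 drops to a single bond, and C5-C1 drops from a triple to a double bond. In the drawn product, C6, S2, O3, C1 and C5 stand in a ring of five atoms, with the oxazole ring on C5 and a methyl group on C1. The step drawn here, read from left to right, is a 1,3-dipolar cycloaddition of a sulfine (a thiocarbonyl oxide) to an alkyne.

What has to be known next is where the structures come from. The saddle point and the minima on both sides were optimised at B3LYP-D3(BJ)/def2-SVP, and every other level here is a single point on those geometries. At the saddle point the reacting atoms form a ring of five atoms. That leaves open questions. How high is the barrier at the geometry's own level? What does each further level give? What is the reaction energy at each of them? And how large is the gap between each single point and the geometry's own barrier?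

What follows is electronic energy at B3LYP-D3(BJ)/def2-SVP in the gas phase wherever nothing else is named, with each barrier counted from the complex of the two partners. The geometry's own level gives the step a barrier of 21.8 kcal/mol in electronic energy above the complex of the two partners at B3LYP-D3(BJ)/def2-SVP in the gas phase. Next in line stands a barrier of 23.5 kcal/mol in electronic energy above the complex of the two partners at B3LYP/6-31G(d)//B3LYP-D3(BJ)/def2-SVP in the gas phase. Then comes a barrier of 24.7 kcal/mol in electronic energy above the complex of the two partners at M06-2X/6-311+G(d,p)//B3LYP-D3(BJ)/def2-SVP in the gas phase. Two of the levels share a name and differ in basis set. One of this pair has a barrier of 26.8 kcal/mol in electronic energy above the complex of the two partners at ωB97X-D/6-311+G(d,p)//B3LYP-D3(BJ)/def2-SVP in the gas phase. The other has a barrier of 31.1 kcal/mol in electronic energy above the complex of the two partners at ωB97X-D/def2-TZVP//B3LYP-D3(BJ)/def2-SVP in the gas phase. The remaining level gives a barrier of 28.1 kcal/mol in electronic energy above the complex of the two partners at ωB97M-V/def2-TZVP//B3LYP-D3(BJ)/def2-SVP in the gas phase.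

What lies between the two ends of the path? The geometry's own level yields a reaction energy of -52.8 kcal/mol in electronic energy between the minima at the two ends of the path at B3LYP-D3(BJ)/def2-SVP in the gas phase, and the next in line yields a reaction energy of -49.8 kcal/mol in electronic energy between the minima at the two ends of the path at B3LYP/6-31G(d)//B3LYP-D3(BJ)/def2-SVP in the gas phase. Then come a reaction energy of -53.1 kcal/mol in electronic energy between the minima at the two ends of the path at M06-2X/6-311+G(d,p)//B3LYP-D3(BJ)/def2-SVP in the gas phase and a reaction energy of -51.4 kcal/mol in electronic energy between the minima at the two ends of the path at ωB97X-D/6-311+G(d,p)//B3LYP-D3(BJ)/def2-SVP in the gas phase. The list closes with a reaction energy of -42.7 kcal/mol in electronic energy between the minima at the two ends of the path at ωB97X-D/def2-TZVP//B3LYP-D3(BJ)/def2-SVP in the gas phase and a reaction energy of -45.7 kcal/mol in electronic energy between the minima at the two ends of the path at ωB97M-V/def2-TZVP//B3LYP-D3(BJ)/def2-SVP in the gas phase.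

That leaves the gaps in the barrier, level by level, in the same order. Beginning with the level named next to the geometry's own, set against B3LYP-D3(BJ)/def2-SVP, B3LYP/6-31G(d)//B3LYP-D3(BJ)/def2-SVP raises the barrier, counted from the complex of the two partners, by 1.8 kcal/mol, both in electronic energy in the gas phase. Next, set against B3LYP-D3(BJ)/def2-SVP, M06-2X/6-311+G(d,p)//B3LYP-D3(BJ)/def2-SVP raises the barrier, counted from the complex of the two partners, by 2.9 kcal/mol, both in electronic energy in the gas phase. For the first of the pair that differ in basis set, set against B3LYP-D3(BJ)/def2-SVP, ωB97X-D/6-311+G(d,p)//B3LYP-D3(BJ)/def2-SVP raises the barrier, counted from the complex of the two partners, by 5.0 kcal/mol, both in electronic energy in the gas phase. For the second of that pair, set against B3LYP-D3(BJ)/def2-SVP, ωB97X-D/def2-TZVP//B3LYP-D3(BJ)/def2-SVP raises the barrier, counted from the complex of the two partners, by 9.4 kcal/mol, both in electronic energy in the gas phase. Finally, set against B3LYP-D3(BJ)/def2-SVP, ωB97M-V/def2-TZVP//B3LYP-D3(BJ)/def2-SVP raises the barrier, counted from the complex of the two partners, by 6.3 kcal/mol, both in electronic energy in the gas phase.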